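As drawn in `COC(OC)[C:1](=[O:3])/[CH:6]=[C:2](/C)[O:4][C:8](C)=O>>COC(OC)/[C:1]([O:3][C:8](C)=O)=[CH:6]/[C:2](C)=[O:4]`, a dimethoxymethyl group sits on C1, a methyl group sits on C2, and C6 between them carries one hydrogen. The step drawn here, read from left to right, is a 1,5-shift of an acyl group between the two oxygens of an enol ester of a 1,3-dicarbonyl compound.

In the reactant `COC(OC)[C:1](=[O:3])/[CH:6]=[C:2](/C)[O:4][C:8](C)=O`, C1 is a ketone carbon, doubly bonded to O3 and singly bonded to C6. C6 is doubly bonded to C2, and C2 carries O4 as well as its methyl group. O4 links C2 to C8, the carbonyl carbon of an acetyl group, which bears a methyl group and a carbonyl oxygen of its own. The acetal carbon on C1 carries two methoxy groups and one hydrogen, and none of its bonds changes in this step. The chain of C1, C6 and C2 stays joined by the same two carbon-carbon links, and C8 keeps its methyl group and its carbonyl oxygen.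

One bond forms, O3-C8, and one breaks, O4-C8. Four further bonds change in order along the chain between the two oxygens: C1-C6 rises to a double bond, C2-O4 rises to a double bond, O3-C1 drops to a single bond, and C6-C2 drops to a single bond. The product `COC(OC)/[C:1](=[CH:6]/[C:2](C)=[O:4])[O:3][C:8](C)=O` is new in its ester linkage at O3: C1 now bears an acetoxy group and a double bond to C6, and C2 is now the carbonyl carbon of a methyl ketone.

Geometries from B3LYP-D3(BJ)/def2-SVP; on them electronic energies in the gas phase, barriers from the reactant at its lowest located minimum. This step's barrier reads 12.3 kcal/mol at B3LYP-D3(BJ)/def2-SVP and 13.8 kcal/mol at ωB97M-V/def2-TZVP, a move by +1.5 kcal/mol. Among the 160 steps of its class computed alike the median move is +1.8 kcal/mol; between +1.0 kcal/mol and +2.9 kcal/mol lie eight of ten: this step lies inside that span. Add the class's median to a barrier at B3LYP-D3(BJ)/def2-SVP: in eight of ten or more of these steps the sum lay within 1.1 kcal/mol of the barrier at ωB97M-V/def2-TZVP; on a next step of the class allow for as much. Tried on this step: 14.1 kcal/mol expected, 13.8 kcal/mol found at ωB97M-V/def2-TZVP: off by 0.3 kcal/mol, inside the allowance.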